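The bonds to be made and broken stand in the labels of `[CH2:5]=[S+:9][O-:2].C[C:6]#[C:4]c1cccc(C#N)c1>>C[C:6]1=[C:4](c2cccc(C#N)c2)[CH2:5][S:9][O:2]1`: C5-C4 and O2-C6 have to be made, and no pair of atoms joined on the left is parted on the right.

The step drawn here, read from left to right, is a 1,3-dipolar cycloaddition of a sulfine (a thiocarbonyl oxide) to an alkyne.

What is the first molecule on the left? The sulfine is a run of three atoms: the methylene carbon C5, doubly bonded to S9, and O2, singly bonded to S9. S9 carries the formal positive charge and O2 the formal negative charge.

What is its partner? In the alkyne, a triple bond joins C4 and C6. C4, the partner of C5, bears a benzene ring with a cyano group meta to C4. C6, the partner of O2, bears a methyl group.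

What stands on the right? The product is one neutral molecule with a ring of five atoms, running from S9 through C5, C4, C6 and O2 back to S9. Its formal charges are gone.

What becomes of the multiple bonds? C5-S9 drops to a single bond, and C4-C6 drops to a double bond.

Electronic energies in the gas phase are used throughout; the two levels differ in how the energy is computed, not in the structures: the geometries are those of B3LYP-D3(BJ)/def2-SVP; each reaction energy is taken between the separate, relaxed molecules of the two sides. The reaction energy of this step is -63.6 kcal/mol at B3LYP-D3(BJ)/def2-SVP, -51.3 kcal/mol at ωB97M-V/def2-TZVP: a shift of +12.3 kcal/mol. Over 679 counted steps of this class, the shift has a median of +11.6 kcal/mol, eight of ten from +9.0 kcal/mol to +13.7 kcal/mol; this step, one of those counted, lies inside that span. For a further step of this class, its reaction energy at B3LYP-D3(BJ)/def2-SVP plus 11.6 kcal/mol stands for the one at ωB97M-V/def2-TZVP, allowing 2.6 kcal/mol, that span's farthest reach from its median; such a margin covers the move from one level to the other and says nothing of the error left at the second. This step by the rule: -63.6 kcal/mol plus 11.6 kcal/mol comes to -52.0 kcal/mol, against -51.3 kcal/mol at ωB97M-V/def2-TZVP; the difference, 0.7 kcal/mol, is inside the margin.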